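`CC(=O)[C:7]#[N+:6][O-:1].CO[C:2]#[CH:9]`

Bonds for this step: C7-C9 forms and O1-C2 forms. Those are the two new bonds, and nothing is drawn as breaking outright. The whole step is `CC(=O)[C:7]#[N+:6][O-:1].CO[C:2]#[CH:9]>>CO[c:2]1[o:1][n:6][c:7](C(C)=O)[cH:9]1`.

Who is who. In `CC(=O)[C:7]#[N+:6][O-:1]`, O1 carries the negative formal charge, N6 the positive one, and C7 is triply bonded to N6 and holds the acetyl group. In `CO[C:2]#[CH:9]`, C2 is the alkyne carbon with the methoxy group and C9 is the terminal carbon with the hydrogen. So the oxygen end of one molecule meets the methoxy-bearing carbon of the other, and C7 meets the terminal carbon. The product `CO[c:2]1[o:1][n:6][c:7](C(C)=O)[cH:9]1` is a five-membered ring as drawn, with the methoxy group next to the ring oxygen and the acetyl group next to the ring nitrogen. At the saddle point the reacting atoms O1, C2, C9, C7 and N6 form a ring of five.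

The saddle point and the minima on both sides were optimised at B3LYP-D3(BJ)/def2-SVP in the gas phase. Every other level is a single point on those geometries. Open questions for my notes: how high is the barrier at the geometry's own level? What does each other level do to that number? And what belongs to the dispersion term alone?

Convention before any energy: barriers are counted from the separated molecules; unless something else is named they are given in electronic energy, in the gas phase, at B3LYP-D3(BJ)/def2-SVP.

Shifts before absolute values, starting with the dispersion term: at B3LYP-D3(BJ)/def2-SVP, in electronic energy, the D3(BJ) dispersion term lowers the barrier, counted from the separated molecules, by 5.1 kcal/mol. Next, the other basis set with the same parent name: set against B3LYP-D3(BJ)/def2-SVP, B3LYP/6-31G(d)//B3LYP-D3(BJ)/def2-SVP raises the barrier, counted from the separated molecules, by 3.0 kcal/mol, both in electronic energy in the gas phase (this shift includes the effect of dropping the dispersion correction). Then the Minnesota-type level: set against B3LYP-D3(BJ)/def2-SVP, M06-2X/6-311+G(d,p)//B3LYP-D3(BJ)/def2-SVP raises the barrier, counted from the separated molecules, by 7.1 kcal/mol, both in electronic energy in the gas phase. Now the range-separated pair, beginning with the basis set of the geometry: set against B3LYP-D3(BJ)/def2-SVP, ωB97X-D/def2-SVP//B3LYP-D3(BJ)/def2-SVP raises the barrier, counted from the separated molecules, by 5.2 kcal/mol, both in electronic energy in the gas phase. With the triple-zeta basis set, set against B3LYP-D3(BJ)/def2-SVP, ωB97X-D/def2-TZVP//B3LYP-D3(BJ)/def2-SVP raises the barrier, counted from the separated molecules, by 8.1 kcal/mol, both in electronic energy in the gas phase.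

Now the barriers themselves. For the approach of the two molecules to the five-atom ring, with the saddle point and the minima on both sides kept as optimised at B3LYP-D3(BJ)/def2-SVP, the barrier in electronic energy above the separated molecules in the gas phase comes to 1.0 kcal/mol at B3LYP-D3(BJ)/def2-SVP, 4.0 kcal/mol at B3LYP/6-31G(d), 6.1 kcal/mol at B3LYP/def2-SVP, 8.1 kcal/mol at M06-2X/6-311+G(d,p), 6.2 kcal/mol at ωB97X-D/def2-SVP and 9.1 kcal/mol at ωB97X-D/def2-TZVP.

Reaction energies get their own paragraph, same sort of order. How much energy lies between the two sides? The geometry's own level yields a reaction energy of -93.9 kcal/mol in electronic energy between the separate, relaxed molecules of the two sides at B3LYP-D3(BJ)/def2-SVP in the gas phase. Leaving the dispersion term out, I note a reaction energy of -88.7 kcal/mol in electronic energy between the separate, relaxed molecules of the two sides at B3LYP/def2-SVP//B3LYP-D3(BJ)/def2-SVP in the gas phase. The next entry is a reaction energy of -93.0 kcal/mol in electronic energy between the separate, relaxed molecules of the two sides at B3LYP/6-31G(d)//B3LYP-D3(BJ)/def2-SVP in the gas phase. Ring closure then comes out as a reaction energy of -95.7 kcal/mol in electronic energy between the separate, relaxed molecules of the two sides at M06-2X/6-311+G(d,p)//B3LYP-D3(BJ)/def2-SVP in the gas phase. The range-separated pair has a reaction energy of -100.6 kcal/mol in electronic energy between the separate, relaxed molecules of the two sides at ωB97X-D/def2-SVP//B3LYP-D3(BJ)/def2-SVP in the gas phase and a reaction energy of -95.4 kcal/mol in electronic energy between the separate, relaxed molecules of the two sides at ωB97X-D/def2-TZVP//B3LYP-D3(BJ)/def2-SVP in the gas phase.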